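In `N#Cc1cccc([N:6]=[N+:5]=[N-:3])c1.NC(=O)[CH:7]=[CH2:4]>>N#Cc1cccc([N:6]2[N:5]=[N:3][C@@H:7](C(N)=O)[CH2:4]2)c1` two bonds have to be made: N6-C4 forms and N3-C7 forms. Two double bonds have to be given up: N6-N5 drops to a single bond and C4-C7 drops to a single bond. The step drawn here, read from left to right, is a 1,3-dipolar cycloaddition of an azide to an alkene. The molecule that supplies N6, N5 and N3 is an aryl azide. Its benzene ring carries a cyano group and, meta to it, the azide chain, in which N6 is bonded to a ring carbon, N5 stands in the middle with a formal positive charge, and N3 stands at the end with a formal negative charge. Its partner is acrylamide: C4 is a terminal methylene carbon, and C7 carries one hydrogen and the carboxamide group. The product is a single neutral molecule, a triazoline, with a ring of five atoms made up of the three nitrogens of the azide chain and the two alkene carbons. The formal charges of the azide chain are gone from it, and the one double bond of the ring joins N5 and N3. The orientation drawn places the aryl-bearing N6 on the methylene end and the terminal N3 on the carbon bearing the carboxamide group. C7 has become a stereocentre with four different substituents, namely hydrogen, the carboxamide carbon, N3 and C4, and the product is drawn as one enantiomer. Reaction energies are differences between the separate, relaxed molecules of the two sides; only the level of the energy changes: the geometries are those of B3LYP-D3(BJ)/def2-SVP; the energies are electronic, in the gas phase. From M06-2X/def2-TZVP to ωB97M-V/def2-TZVP this step's reaction energy goes from -30.7 kcal/mol to -33.5 kcal/mol; that is a shift of -2.8 kcal/mol. For this class (636 counted steps), the median shift is -3.4 kcal/mol, with eight of ten between -4.0 kcal/mol and -2.8 kcal/mol; this step is among those counted and lies at the upper end of that span. For a further step in this class, its reaction energy at M06-2X/def2-TZVP less 3.4 kcal/mol stands for the one at ωB97M-V/def2-TZVP, give or take 0.6 kcal/mol, that span's farthest reach from its median; that margin is on the change of level alone. This step by the rule: -30.7 kcal/mol less 3.4 kcal/mol comes to -34.1 kcal/mol; at ωB97M-V/def2-TZVP the calculation gives -33.5 kcal/mol, a gap of 0.6 kcal/mol, inside the margin.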